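The reactant `[CH2:9]=[C:8]([CH2:7][O:4][C:3](=[CH2:1])OC)NC(C)=O` has two halves joined through O4. On one side stands C3, which carries the methoxy group, the oxygen O4 and a double bond to the methylene end C1. On the other side O4 is bonded to the methylene carbon C7, and C7 is bonded to C8, which carries the acetamido group through its nitrogen and a double bond to the methylene end C9. Neither C1 nor C9 bears any substituent. In the labelled form, `CO[C:3]([O:4][CH2:7][C:8](NC(C)=O)=[CH2:9])=[CH2:1]`, the atoms C1, C3, O4, C7, C8 and C9 make an open chain with a double bond at each end.

Which bonds have to change? C1 and C9 stand at the two ends of that chain. C1-C9 forms and O4-C7 breaks. C3-O4 rises to a double bond and C7-C8 rises to a double bond, while C1-C3 drops to a single bond and C8-C9 drops to a single bond. What comes out is the ester `[CH2:7]=[C:8]([CH2:9][CH2:1][C:3](=[O:4])OC)NC(C)=O`, with the acetamido group still on C8, now beside a double bond to the methylene end C7.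

Where do the two paths part, if the bonds are the same? They part by name: one path has a chair transition state and the other has a boat transition state, and in each the reacting atoms form a ring of six atoms.

Which shape should have the lower barrier? The forecaster reasoned that the bare ends C1 and C9 would neither sharpen nor erase the chair's usual preference. It thought that the group on C8 would largely cancel between the two shapes. The forecaster pictured the chair with its two halves staggered and its partial bonds aligned. It reasoned that the boat would bring C3 and C8 face to face, and it thought that eclipsing along the tether would add to that. The forecaster judged that the second oxygen on C3 and the acetamido group might soften the difference. The forecaster expected that the chair path would have the lower barrier, and it guessed a size for the gap.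

What follows is electronic energy at ωB97M-V/def2-TZVP on geometries from B3LYP-D3(BJ)/def2-SVP in the gas phase wherever nothing else is named, with each barrier counted from the reactant at its lowest located minimum. First the order of the two barriers. The blind forecast that the chair path would have the lower barrier holds: the barrier in electronic energy above the reactant at its lowest located minimum at ωB97M-V/def2-TZVP//B3LYP-D3(BJ)/def2-SVP in the gas phase on the boat path, 29.9 kcal/mol, is higher than that on the chair path, 27.0 kcal/mol. The blind forecast of 4.0 kcal/mol for the gap by which the chair path would lie below the other, both barriers taken in electronic energy above the reactant at its lowest located minimum at ωB97M-V/def2-TZVP//B3LYP-D3(BJ)/def2-SVP in the gas phase, came out 1.1 kcal/mol too large, which counts as a hit. Set side by side, the barrier in electronic energy above the reactant at its lowest located minimum at ωB97M-V/def2-TZVP//B3LYP-D3(BJ)/def2-SVP in the gas phase of the boat path lies 2.9 kcal/mol above that of the chair path, and the chair path is favoured over the boat path, of the paths computed.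

Do the two paths differ at their end? Both lead from one reactant to one product. The reaction energy in electronic energy between the separate, relaxed molecules of the two sides at ωB97M-V/def2-TZVP//B3LYP-D3(BJ)/def2-SVP in the gas phase on the chair path, -39.5 kcal/mol, and that on the boat path, -39.5 kcal/mol, are about the same.

What do the two saddle points look like? The optimised chair structure shows C1-C9 at 2.44 Å and O4-C7 at 1.84 Å at the chair transition state. The optimised boat structure has C1-C9 at 2.52 Å and O4-C7 at 1.88 Å at the boat transition state.

How far have the two bonds come at these points? To follow them, note that the bond orders are of Wiberg's kind, in the IAO basis, at B3LYP-D3(BJ)/def2-SVP. The mean share of their change in bond order that the two forming and breaking bonds have made at the chair transition state, 36%, and that at the boat transition state, 38%, are about the same. On position along the path, the transition state is early in both paths. Between the two bonds at each saddle point, O4-C7 is further along than C1-C9 at the chair transition state, and O4-C7 is further along than C1-C9 at the boat transition state. As for the balance between the two bonds, the synchronicity at the boat transition state, 0.67, is smaller than that at the chair transition state, 0.73.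

What does the method behind the geometries give on its own? The barrier in electronic energy above the reactant at its lowest located minimum at B3LYP-D3(BJ)/def2-SVP in the gas phase on the chair path, 22.7 kcal/mol, and that on the boat path, 23.6 kcal/mol, are about the same.

Does the C1-C9 distance at the transition state go along with the barrier here?

In this pair the lower barrier in electronic energy above the reactant at its lowest located minimum at ωB97M-V/def2-TZVP//B3LYP-D3(BJ)/def2-SVP in the gas phase goes with the shorter C1-C9 distance at the transition state.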